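`OC1C[O:2][CH2:7]1`

Take H7a-H7b, C7-H7a and C7-H7b: these are the bonds to be made and broken in the step in front of you, `OC1C[O:2][CH2:7]1>>[H][H].O[C@H]1C[O+:2]=[C-:7]1`. Its class: steps of two public data sets, computed anew, in which bonds between the same elements form, break and change their order in the same pattern.

What molecule do you start from? The reactant `OC1C[O:2][CH2:7]1` is an oxetane with a hydroxyl group: a ring of four atoms, one oxygen and three carbons. Walk round that ring and you meet O2, then C7, then the carbon that bears the hydroxyl group, then a second methylene carbon, which closes back onto O2. Where does C7 stand? It is a methylene carbon, bonded to O2 and to the hydroxyl-bearing ring carbon, and its two hydrogens are H7a and H7b. O2 has two ring carbons as its neighbours and carries no hydrogen. The hydroxyl group is bonded to the ring neighbour of C7, and none of its bonds changes.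

What happens at C7, then? The C7-H7a bond and the C7-H7b bond break, H7a-H7b forms, and the two hydrogens depart as `[H][H]`. Both come off one and the same carbon. In the same step O2-C7 rises to a double bond. How many bonds is that? One forms, two break, and one changes its order. At the saddle point C7, H7a and H7b form a ring of three atoms, and O2-C7 lies outside it.

And what is new in the other product, `O[C@@H]1[C-:7]=[O+:2]C1`? C7 now bears no hydrogen and a formal negative charge, and O2 bears a formal positive charge, with a double bond between them. The hydroxyl-bearing carbon now has two different ring neighbours, and the drawing gives it a defined configuration.

On geometries from B3LYP-D3(BJ)/def2-SVP throughout: electronic energies in the gas phase, with barriers from the minimum at the reactant end of the path. This step's barrier reads 93.5 kcal/mol at M06-2X/def2-TZVP and 90.8 kcal/mol at ωB97M-V/def2-TZVP, a move by -2.7 kcal/mol. The class's own record, 75 steps computed alike: a median move of -2.8 kcal/mol, eight of ten from -3.0 kcal/mol to -2.5 kcal/mol: this step lies inside that span. For a next step of this class computed alike: add the class's median to the barrier at M06-2X/def2-TZVP and allow for 0.3 kcal/mol: in eight of ten or more of these steps the sum lay that near the barrier at ωB97M-V/def2-TZVP. This step's own sum, 90.7 kcal/mol, misses its barrier at ωB97M-V/def2-TZVP by 0.1 kcal/mol: within the allowance; taken as it is, the barrier at M06-2X/def2-TZVP misses that at ωB97M-V/def2-TZVP by 2.7 kcal/mol; this step is itself among the 75 steps counted.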